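Question: for the rearrangement `C/[N:2]=[C:4](\O)[C@@H:7](C)[C:3]#N>>C[N:2]([C:3]#N)/[C:4](O)=[CH:7]\C`, describe how the cyano group moves from carbon to nitrogen and state the height of the barrier.

Answer. Start from the reactant `C/N=C(\O)[C@@H](C)C#N`, with labels `C/[N:2]=[C:4](\O)[C@@H:7](C)[C:3]#N`. The central carbon C4 carries a hydroxyl group, is doubly bonded to N2 and singly bonded to C7. N2 bears a methyl group. C7 bears a hydrogen, a methyl group and the cyano group, whose carbon is C3. In the product `C/[CH:7]=[C:4](/O)[N:2](C)[C:3]#N` the cyano group stands on N2, which keeps its methyl group, and C4 keeps its hydroxyl group. Reading the two drawings side by side gives the list of changes. N2-C3 forms. C7-C3 breaks. C7-C4 rises to a double bond, and C4-N2 drops to a single bond. The reacting atoms N2, C4, C7 and C3 form a ring of four atoms at the transition state.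

Three things are open. Where do the atoms stand, and what is the energy, at the two ends of the stretch in which the bonds change? Where in that stretch does the transition state lie? How high is the barrier?

Two conventions come in here. For the bonds, by bond order is meant the Wiberg bond order in the IAO basis. For the energies, energies are given in electronic energy at B3LYP-D3(BJ)/def2-SVP in the gas phase, unless something else is named, and a barrier is counted from the minimum at the reactant end of the path.

The things to look at near the reactant end are the distance from N2 to the cyano carbon C3 and the link of C3 to C7. In the calculation, 4% into the stretch of the path in which the bonds change, the electronic energy at B3LYP-D3(BJ)/def2-SVP in the gas phase stands at 27.3 kcal/mol above the minimum at the reactant end of the path; N2-C3 is 2.10 Å long (bond order 0.11), C7-C3 is 1.50 Å long (1.00).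

How do the four changes spread over the path? According to the computed bond orders, along the path the bonds change in one stage. For each of the two bonds to C3 there is a mark along the way. For the new bond, N2-C3 is half changed at 43% of the stretch of the path in which the bonds change. For the old bond, C7-C3 is half changed at 64% of that stretch.

Where is the top of the path? The calculation finds that the transition state comes at 66% of that stretch. As a verdict on its position, judged by how far the bond changes have come, the transition state is late.

How high is that top? The path itself has a barrier in electronic energy above the minimum at the reactant end of the path at B3LYP-D3(BJ)/def2-SVP in the gas phase that comes to 60.0 kcal/mol. A single-point energy on the same geometries yields a barrier in electronic energy above the minimum at the reactant end of the path at ωB97M-V/def2-TZVP//B3LYP-D3(BJ)/def2-SVP in the gas phase that comes to 64.3 kcal/mol.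

What remains is the product end of the stretch, where the same two distances to C3 are to be looked at again, with the energy that belongs to them. At that end, 99% into the stretch of the path in which the bonds change, the electronic energy at B3LYP-D3(BJ)/def2-SVP in the gas phase stands at 40.5 kcal/mol above the minimum at the reactant end of the path; N2-C3 is 1.36 Å long (bond order 1.12), C7-C3 is 2.38 Å long (0.06).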